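`O=S(=O)(c1ccccc1)[CH:8]=[N+:6]=[N-:4].N#CC[C:2]#[CH:9]>>N#CC[C:2]1=[CH:9][C@@H:8](S(=O)(=O)c2ccccc2)[N:6]=[N:4]1`

`c1ccc([CH:8]=[N+:6]=[N-:4])cc1.N#CC[C:2]#[CH:9]>>N#CC[C:2]1=[CH:9][C@H:8](c2ccccc2)[N:6]=[N:4]1`

The pair shown is made of two reactions of a single class: from left to right as drawn, a 1,3-dipolar cycloaddition of a diazo compound to an alkyne each time.

The phenylsulfonyl member carries a phenylsulfonyl group on C8 and the phenyl member carries a phenyl group there: that is the one change between the two drawings. Each left-hand side holds two molecules. The first is the diazo compound, with C8 doubly bonded to N6, N6 doubly bonded to N4, a plus charge on N6, a minus charge on N4, and one hydrogen on C8 beside the group. The second is the same alkyne in both reactions: C2 and C9 share a triple bond, C9 carries a hydrogen, and C2 carries a cyanomethyl group. Each right-hand side holds one molecule, a ring of five atoms made up of C2, C9, C8, N6 and N4. Two bonds form to close it: C8-C9 and N4-C2. C8-N6 drops to a single bond. C9-C2, a triple bond on the left, is a double bond on the right. The formal charges on N6 and N4 are gone. The changed group is bonded directly to C8 on both sides, through sulfur in the phenylsulfonyl member and through a ring carbon in the phenyl member, so it stands on an atom whose bonds change.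

Which member has the lower, that is the more negative, reaction energy is said only for differences above 1.0 kcal/mol; the four reaction energies are electronic energies, computed at B3LYP-D3(BJ)/def2-SVP; a reaction energy is, for both members, the difference between the separate, relaxed molecules of the two sides, left-hand side subtracted from right-hand side; the four numbers rest on the structures optimised in the gas phase.

In the gas phase the reaction energy of the phenylsulfonyl member is -60.4 kcal/mol and that of the phenyl member -52.3 kcal/mol: a difference of 8.1 kcal/mol, and the phenylsulfonyl member lies lower.

The phenylsulfonyl member has a reaction energy of -59.7 kcal/mol in a conductor-like polarizable continuum model of toluene, the phenyl member one of -52.4 kcal/mol; the phenylsulfonyl member's reaction energy is the lower of the two, by 7.3 kcal/mol.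

Run the phenyl member's reaction forwards and the phenylsulfonyl member's backwards, on paper: the energy of that exchange is the phenyl member's reaction energy less the phenylsulfonyl member's.

The shifts from the gas phase to the conductor-like model of toluene are +0.7 kcal/mol (the phenylsulfonyl member) and -0.1 kcal/mol (the phenyl member): the difference goes from +8.1 kcal/mol to +7.3 kcal/mol, a change of 0.8 kcal/mol.

For this class the count runs over 329 pairs, which draw on 315 reactions: the median shift of a reaction energy is 0.5 kcal/mol in size, the median change of a difference 0.3 kcal/mol; eight in ten differences change by 0.8 kcal/mol or less; a lower member is named in the gas phase in 261 pairs; in the conductor-like model of toluene that member stays lower in 241, gives way in none, and the call is too close in 20; this pair was itself counted.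

For one more pair from the class, the difference in the gas phase serves as the estimate in the conductor-like model of toluene, to within 0.8 kcal/mol eight times out of ten; the lower member stays the lower in 241 of 261 pairs that can be ranked; one reaction energy alone shifts by 0.5 kcal/mol in the median, more than the 0.3 kcal/mol of a difference but short of double; whether the continuum model is right in itself, these counts do not say.

Carried over unchanged, this pair's difference would be off by 0.8 kcal/mol, within the 0.8 kcal/mol allowed; and the phenylsulfonyl member keeps the lower reaction energy from the gas phase to the conductor-like model of toluene.

How often such an estimate holds was counted on some computed cases of the class; for further cases it may hold less often.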